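On seeing the two structures, the forecaster thought of the reactant ring as a poor home for its cumulated double bonds. It reasoned that a reactant of that kind should carry extra energy. Let us put the structures on the board ourselves. The reactant is `CN1[CH:8]=[C:3]=[N:5][CH2:9][CH2:7]1`, a ring of six atoms in which C8, C3 and N5 stand in a row with drawn double bonds between them. The product is `CN1[C@H:8]([C:3]#[N:5])[C@@H:7]1[CH3:9]`, a ring of three atoms made of the methylated nitrogen, C8 and C7, with a cyano group on C8 and a methyl group on C7. Between the two pictures C9-N5 breaks and C7-C8 forms, which closes the small ring. C7-H7 breaks and C9-H7 forms, so the methylene carbon C9 of the reactant is the methyl carbon of the product. The reacting atoms at the saddle point form a ring of six.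

What would somebody with only these drawings say about the height of the barrier? The forecaster reasoned that so much reorganisation in one step should cost a great deal. It expected the product with its cyano group to lie below the reactant in enthalpy, yet it thought that this would not rescue the barrier. The forecaster argued that a hydrogen shift between neighbouring carbons should be a costly motion, and that closing a three-membered ring should add to the price. On the geometry, the forecaster expected the new carbon-carbon bond to be still long at the saddle point, since it thought that such bonds come late among the changes. The hydrogen was pictured as shared between its two carbons, in the middle of its transfer. The forecaster concluded that a transition state with breaking and making in balance should be central.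

Now we bring in the geometry. In the reactant we have C7-H7 at 1.10 Å in the reactant as the data set optimised it and C9-N5 at 1.49 Å. The calculation gives, for the saddle point, lengths of 1.23 Å for C7-H7 and 2.47 Å for C9-N5 and 1.46 Å for C9-H7 and 2.11 Å for C7-C8 at the transition state. In the product we find C9-H7 at 1.09 Å in the product as the data set optimised it and C7-C8 at 1.49 Å.

Distances alone do not tell us how much bonding is present, and for that we need a convention: the bond orders are of Wiberg's kind, in the IAO basis and the charges are IAO charges, at B3LYP-D3(BJ)/def2-SVP on the data set's geometries. On the two breaking bonds, the bond order of C9-N5 at the transition state, 0.23, is smaller than that of C7-H7, 0.58. On the two forming bonds, the bond order of C9-H7 at the transition state, 0.32, is larger than that of C7-C8, 0.21. In shares of the whole change, C9-N5 stands at 76% of its change in bond order at the transition state, and C7-H7 stands at 39% of its change in bond order. For the hydrogen's two bonds, C7-H7 and C9-H7 are about equally far along at the transition state. For the four bonds as a group, on average the four forming and breaking bonds stand at 43% of their change in bond order at the transition state. The cumulated unit shows C3-N5 with a bond order of 2.54 and C8-C3 with a bond order of 1.35. The hydrogen itself carries 0.12 e on H7 in the reactant as the data set optimised it and 0.23 e on H7 at the transition state.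

Next we need energies, and a word on what they mean: unless something else is named, an energy here is an enthalpy at ωB97X-D3/def2-TZVP in the gas phase, and a barrier is counted from the reactant as the data set optimised it. The saddle point and the energies at ωB97X-D3/def2-TZVP come from the data set of Grambow, Pattanaik and Green, which checked that the motion of the imaginary mode fits the bonds that change and reports no path followed down from the saddle point; ours, on the data set's geometries, are the bond orders, the charges and any energy named at B3LYP-D3(BJ)/def2-SVP. The data set lists this step in the opposite direction: the side told here as the reactant is the one that it lists as the product, and the barrier told here is counted from the data set's own energies of the saddle point and of that side.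

For the climb the calculation gives a 51.1 kcal/mol barrier in enthalpy at ωB97X-D3/def2-TZVP in the gas phase (above the reactant as the data set optimised it). Between the two sides it gives a reaction energy in enthalpy at ωB97X-D3/def2-TZVP in the gas phase (between the two sides as the data set optimised them) that comes to -38.3 kcal/mol. For the way back it gives a reverse barrier in enthalpy at ωB97X-D3/def2-TZVP in the gas phase (above the product as the data set optimised it) that comes to 89.4 kcal/mol.

That leaves the reckoning, item by item. On the barrier: the blind forecast of 48.0 kcal/mol for the barrier in enthalpy at ωB97X-D3/def2-TZVP in the gas phase (above the reactant as the data set optimised it) lies 3.1 kcal/mol under the calculated value. On the hydrogen's new bond: the blind forecast of 1.45 Å for C9-H7 at the transition state is 0.01 Å shorter than the calculated value and counts as a hit. On the bond that closes the small ring: the forecast of 2.15 Å for C7-C8 is 0.04 Å longer than the calculated value and counts as a hit. On the place of the saddle point between the two sides: the blind forecast that the transition state would be central holds: this is a central transition state.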